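`O=[C:9]=[CH2:4].O=[C:8]=[CH:1]Cl`

The bonds to make are C4-C8 and C9-C1, and the double bonds C4-C9 and C1-C8 drop to single bonds, all in this reaction: `O=[C:9]=[CH2:4].O=[C:8]=[CH:1]Cl>>O=[C:9]1[CH2:4][C:8](=O)[C@@H:1]1Cl`. The step drawn here, read from left to right, is a [2+2] cycloaddition of two ketenes to a cyclobutane-1,3-dione.

One molecule, `[CH2:4]=[C:9]=O`, is plain ketene. Its C4 is a methylene end with two hydrogens, and C4 is double-bonded to C9, which carries a double-bonded oxygen and nothing else. The other molecule, `O=[C:8]=[CH:1]Cl`, is chloroketene. It is built the same way, with C8 in the place of C9 and C1 in the place of C4. The difference lies at C1, which bears one hydrogen and one chlorine. The reacting atoms are therefore of two kinds: the end carbons C4 and C1, and the central carbons C9 and C8, each of those two drawn with two double bonds.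

Now pair them up. C4-C8 forms between the methylene end of ketene and the central carbon of chloroketene. C9-C1 forms between the central carbon of ketene and the chlorine-bearing carbon of chloroketene. So each new bond joins the end carbon of one molecule to the central carbon of the other. The two end carbons do not bond to each other, and neither do the two central carbons. No bond breaks outright in the drawn scheme: each carbon stays attached to the neighbour it came with. Both carbon-oxygen double bonds are drawn unchanged in the product, the chlorine and its hydrogen stay on C1, and C4 keeps both of its hydrogens.

Follow the atoms round the product, `O=[C:9]1[CH2:4][C:8](=O)[CH:1]1Cl`: C9, C4, C8, C1 and back to C9. Its ring has four members, all of them carbon. C4 and C1 each stand between the two carbonyl carbons, C8 and C9, so the chlorine ends up on a ring carbon flanked by two ketone groups. The two new bonds also differ as drawn. The chlorine stands directly on an atom of C9-C1. C4-C8 carries no chlorine on either of its atoms; from that bond the chlorine is found next door, on C1, which is bonded to C8.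

Counted from the complex of the two partners, the energies are electronic, at B3LYP-D3(BJ)/def2-SVP in the gas phase; how far a bond has come is measured by the share made of its change in Wiberg bond order from end to end of the path. The step has a barrier of 14.3 kcal/mol and a reaction energy of -25.0 kcal/mol. The saddle point has C4-C8 at 1.62 Å (bond order 0.79) and C9-C1 at 2.51 Å (bond order 0.21). There the two forming bonds have come 53% of their way on the mean; in its class, 68 steps computed alike, the median is 39% and eight of ten lie between 29% and 47%: this step lies over the upper end of that span. Of these steps the half with a reaction energy of -27.8 kcal/mol or under has its saddle points at a median of 33%, the other half at 43%: in this class the bonds have come less far at the saddle points of the more downhill steps; this step is of the less downhill half. From class to class: of the 87 classes computed alike, the third whose median reaction energies are the most downhill (-107.9 kcal/mol to -31.5 kcal/mol) has its classes' saddle points at a median of 27%, the middle third 39%, the third at the uphill end (-9.5 kcal/mol to +39.7 kcal/mol) 51%; this step's class, at -27.8 kcal/mol, is of the middle third; for related steps textbooks know this direction, the more downhill the earlier the saddle point, as the Hammond postulate. Of every 100 steps of this step's class 99 have the bond in C4-C8's place further along at the saddle point, 1 the one in C9-C1's place, and in 0 the two are level or no call can be made; in this step C4-C8 is the further along.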